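`N[CH2:8][NH:9][CH2:4]N`

C8 and C4 each carry an amino group and two hydrogens, and N9 links them and carries one hydrogen of its own, in the step `N[CH2:8][NH:9][CH2:4]N>>N/[CH:8]=[NH+:9]\[CH-:4]N.[H][H]`. The steps classed with this one are steps that start from one molecule, taken from two public data sets and computed anew; they share one pattern of bonds with it: a hydrogen-hydrogen bond forms, two carbon-hydrogen bonds break and a carbon-nitrogen single bond becomes a double bond. The class takes in which changing bonds share an atom and leaves out all else in a structure; in size the members go up to 7 non-hydrogen atoms.

What is the starting molecule? The reactant `N[CH2:8][NH:9][CH2:4]N` is an open chain of five heavy atoms, with an amino nitrogen at each end, a methylene carbon next to each of these, and the secondary amine nitrogen N9 at the centre. It is one neutral molecule.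

Which bonds break? C8-H8 breaks and C4-H4 breaks, and each of the two methylene carbons gives up one of its hydrogens. H8 and H4 start on different carbons, with N9 between those carbons.

Which bond forms? H8-H4 forms, and the two hydrogens depart as dihydrogen, `[H][H]`. At the saddle point H8, C8, N9, C4 and H4 make up a ring of five atoms.

What is new in the other product, `N/[CH:8]=[NH+:9]\[CH-:4]N`? C8-N9 rises to a double bond, and C8 now bears one hydrogen and its amino group. N9 bears a formal positive charge. C4 bears a formal negative charge, one hydrogen and its amino group.

Counted from the minimum at the reactant end of the path: electronic energies, gas phase, geometries from B3LYP-D3(BJ)/def2-SVP throughout. From B3LYP/def2-SVP to B3LYP-D3(BJ)/def2-SVP this step's barrier goes from 66.2 kcal/mol to 64.2 kcal/mol: by -2.0 kcal/mol. Of its class 49 steps are computed alike: for them that move has a median of -1.6 kcal/mol, and eight of ten lie between -2.1 kcal/mol and -1.2 kcal/mol: this step lies inside that span. For a next step of this class computed alike, add the class's median to its barrier at B3LYP/def2-SVP and allow 0.5 kcal/mol either way for the barrier at B3LYP-D3(BJ)/def2-SVP: in the class itself that held for eight of ten or more of the steps. If nothing is added, this step's barrier at B3LYP/def2-SVP is 2.0 kcal/mol off the one at B3LYP-D3(BJ)/def2-SVP; once the median is added the distance is 0.4 kcal/mol (the sum: 64.6 kcal/mol): within the allowance. The 49 steps counted include this step. This step's barrier is better taken from ωB97M-V/def2-TZVP, which on the same geometries gives 73.4 kcal/mol.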